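Bonds to make and break, starting from the nitrone `CC[N+:5](=[CH2:1])[O-:2]` and the alkyne `CC(C)C[C:4]#[CH:9]`: C1 and O2 of the nitrone each need a new bond to the alkyne, one to C4 and one to C9, and no bond breaks as drawn. The rest is bookkeeping. C1-N5, a double bond in the nitrone, drops to a single bond. C4-C9, a triple bond in the alkyne, is drawn as a double bond in the ring that results. N5 starts with a formal plus charge and O2 with a formal minus charge, and neither charge is left in the drawn product. The ethyl group stays on N5 throughout. C4 carries the branched alkyl chain and C9 carries a hydrogen, and that difference is all that separates the two ends of the alkyne.

The same two molecules can therefore join in two ways. On the substituted carbon at carbon path, C1-C4 forms and O2-C9 forms: `CC[N+:5](=[CH2:1])[O-:2].CC(C)C[C:4]#[CH:9]>>CC[N:5]1[CH2:1][C:4](CC(C)C)=[CH:9][O:2]1`. Going round the ring, the atoms read N5, C1, C4, C9, O2, with the chain on the carbon joined to C1. On the substituted carbon at oxygen path, C1-C9 forms and O2-C4 forms: `CC[N+:5](=[CH2:1])[O-:2].CC(C)C[C:4]#[CH:9]>>CC[N:5]1[CH2:1][CH:9]=[C:4](CC(C)C)[O:2]1`. Here the ring reads N5, C1, C9, C4, O2, with the chain on the carbon joined to O2. Both products are five-membered rings with one carbon-carbon double bond and a nitrogen-oxygen bond in the ring.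

Three things are open. How far have the new bonds come when each path reaches its transition state? How high is each barrier, counted from the same two separated molecules? And what differs at the atoms between the two transition states?

At each transition state the reacting atoms form a ring of five atoms. For the progress of the bonds, by bond order is meant the Wiberg bond order in the IAO basis, by charge the IAO charge, at B3LYP-D3(BJ)/def2-SVP. The optimised structures give that progress path by path. C1-C4 has made 36% of its change in bond order at the transition state of the substituted carbon at carbon path, and O2-C9 has made 30% of its change in bond order. On the rival path, C1-C9 has made 36% of its change in bond order at the transition state of the substituted carbon at oxygen path, and O2-C4 has made 27% of its change in bond order. Where on the road does that place the two transition states? The transition state is early in both paths.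

Now the heights of the two passes. The setting, unless another is named: electronic energy, ωB97M-V/def2-TZVP//B3LYP-D3(BJ)/def2-SVP, the gas phase, with a barrier measured from the separated molecules. In the calculation, from the substituted carbon at oxygen path to the substituted carbon at carbon path the barrier in electronic energy above the separated molecules at ωB97M-V/def2-TZVP//B3LYP-D3(BJ)/def2-SVP in the gas phase goes up by 2.5 kcal/mol, from 13.1 kcal/mol to 15.6 kcal/mol. In this pair, the substituted carbon at oxygen path is favoured over the substituted carbon at carbon path, of the paths computed.

Next, the atoms at the two transition states. C1 gets a new bond on both paths, and the charge on C1 at the transition state of the substituted carbon at oxygen path, -0.19 e, and that at the transition state of the substituted carbon at carbon path, -0.19 e, are about the same. O2 also gets a new bond on both paths, and it has -0.43 e on O2 at the transition state of the substituted carbon at carbon path, beside -0.45 e on O2 at the transition state of the substituted carbon at oxygen path. The two alkyne carbons swap partners across the fork. With the chain carbon bonding to C1, they show -0.08 e on C4 at the transition state of the substituted carbon at carbon path and -0.17 e on C9. With the chain carbon bonding to O2, they show 0.03 e on C4 at the transition state of the substituted carbon at oxygen path and -0.29 e on C9.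

And the products, once the rings are closed? The reaction energy in electronic energy between the separate, relaxed molecules of the two sides at ωB97M-V/def2-TZVP//B3LYP-D3(BJ)/def2-SVP in the gas phase on the substituted carbon at carbon path, -48.5 kcal/mol, is higher than that on the substituted carbon at oxygen path, -50.9 kcal/mol. The pair of barriers can be read once more with the method used for the geometries: the barrier in electronic energy above the separated molecules at B3LYP-D3(BJ)/def2-SVP in the gas phase on the substituted carbon at carbon path, 10.5 kcal/mol, is higher than that on the substituted carbon at oxygen path, 8.1 kcal/mol.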